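Student: How do I get a first number for the barrier of this methane loss before anything has been calculated for it?

Tutor: Begin with the drawings and with the bonds. The reactant is `C[C:3](C)([NH:4][NH:6]N)[CH3:2]`. C3 is a carbon bearing three carbon substituents and the nitrogen N4. N4 is bonded to N6, and N6 carries the hydrogen H6 and a terminal amino group. The products are `C[C-:3](C)/[NH+:4]=[N:6]\N` and `[CH4:2]`. Reading from one side to the other, C3-C2 breaks, N6-H6 breaks, and C2-H6 forms, so the departing carbon C2 picks up the hydrogen from N6 and leaves as methane. What remains is drawn with a negative formal charge on C3, a positive one on N4, and a double bond between N4 and N6. Which other reactions change the same bonds, and what do they tell us?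

The class is defined by the bonds that form, break and change their bond order (C2-H6 forms, C3-C2 and N6-H6 break, and C3-N4 changes its bond order), by one reactant molecule and by the RGD1 data set, computed anew at B3LYP-D3(BJ)/def2-SVP; nothing else is shared by rule. The numbers of the class are counted over 30 of the reactions of this class from the RGD1 data set that we have computed anew, each with a path of our own that joins its two ends.

Geometry comes before energy. How far apart are the reacting atoms at the saddle points of that collection? For the forming bond the count gives a median C2-H6 length of 1.44 Å at the transition states of the class. For the carbon-carbon bond that breaks there is a 10th-percentile C3-C2 length of 2.13 Å. The nitrogen-hydrogen bond spans a range between a 10th-percentile N6-H6 length of 1.21 Å and a 90th-percentile N6-H6 length of 1.40 Å.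

From such numbers one can write down lengths for our case in advance, and then hold them against the optimised saddle point. For the new bond, the class card's estimate of 1.44 Å for C2-H6 at the transition state, made without this reaction, came out 0.05 Å too short. For the carbon-carbon bond, the class card's estimate of 2.46 Å for C3-C2 at the transition state, made without this reaction, came out 0.07 Å too short. For the bond from N6 to the hydrogen, the class card's estimate of 1.27 Å for N6-H6 at the transition state, made without this reaction, came out 0.05 Å too long. The saddle point of this reaction itself has C2-H6 at 1.49 Å and C3-C2 at 2.53 Å and N6-H6 at 1.22 Å at the transition state.

Which of the two breaking bonds has come further there? To speak of that we need a yardstick: bond orders are Wiberg bond orders in the IAO basis, at B3LYP-D3(BJ)/def2-SVP. By that yardstick, at the transition state, C3-C2 is further along than N6-H6. As for where the saddle point lies along the path, this is a central transition state.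

Now the energies, and a convention for them: the level is ωB97M-V/def2-TZVP//B3LYP-D3(BJ)/def2-SVP in the gas phase and the energies are given in electronic energy, unless something else is named; a barrier is counted from the minimum at the reactant end of the path. The anchor is a median barrier of the class of 74.1 kcal/mol in electronic energy above the minimum at the reactant end of the path. Toward the upper end of the spread stands a 90th-percentile barrier of the class of 92.6 kcal/mol.

How good is a number borrowed in this way? The test of the procedure on its own collection yields a mean absolute error of 8.5 kcal/mol for the card's own estimate of the barrier in electronic energy (the median of the other members), each member left out in turn. Applied to our reaction, the class card's estimate of 74.3 kcal/mol for the barrier in electronic energy above the minimum at the reactant end of the path at ωB97M-V/def2-TZVP//B3LYP-D3(BJ)/def2-SVP in the gas phase, made without this reaction, came out 3.3 kcal/mol too high. That estimate is a borrowed figure and not a calculation of this molecule.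

What does this reaction's own path say? From the reactant minimum to the saddle point the calculation finds a barrier of 71.0 kcal/mol in electronic energy above the minimum at the reactant end of the path at ωB97M-V/def2-TZVP//B3LYP-D3(BJ)/def2-SVP in the gas phase. Between reactant and the two products it has a reaction energy of 30.6 kcal/mol in electronic energy between the minima at the two ends of the path at ωB97M-V/def2-TZVP//B3LYP-D3(BJ)/def2-SVP in the gas phase.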